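`CC(=O)/[CH:3]=[N+:9](/C)[O-:5].C[C:2]#[C:6]c1ccccn1>>CC(=O)[C@H:3]1[N:9](C)[O:5][C:6](c2ccccn2)=[C:2]1C`

`CC(=O)/[CH:3]=[N+:9](/C)[O-:5].C[C:2]#[C:6]CC#N>>CC(=O)[C@H:3]1[N:9](C)[O:5][C:6](CC#N)=[C:2]1C`

Each of the two reactions drawn here, read from left to right, is a 1,3-dipolar cycloaddition of a nitrone to an alkyne.

The 2-pyridyl member and the cyanomethyl member share one nitrone, `CC(=O)/[CH:3]=[N+:9](/C)[O-:5]`. Its C3 carries an acetyl group and a hydrogen and is double-bonded to N9; N9 carries a methyl group and O5, with a formal positive charge on N9 and a formal negative charge on O5. The partner in each reaction is an alkyne whose C2 carries a methyl group. Two bonds form in each reaction, C3-C2 and O5-C6, and no bond breaks. C3-N9 drops to a single bond. C2-C6, a triple bond in the alkyne, is a double bond in the product.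

The one group that is changed sits directly on C6, an atom of the new bond O5-C6. In the 2-pyridyl member, `C[C:2]#[C:6]c1ccccn1`, C6 is attached to a ring carbon next to the nitrogen of a pyridine ring. In the cyanomethyl member, `C[C:2]#[C:6]CC#N`, C6 is attached to a methylene carbon that carries a cyano group.

Each product is a neutral ring of five atoms, running C3, N9, O5, C6, C2. The products are `CC(=O)[C@@H:3]1[C:2](C)=[C:6](c2ccccn2)[O:5][N:9]1C` and `CC(=O)[C@@H:3]1[C:2](C)=[C:6](CC#N)[O:5][N:9]1C`. In both, the acetyl group stands on C3, the methyl groups on N9 and C2, and the changed group on C6.

At 1.0 kcal/mol or less a gap counts as too close to call; the zero of both barriers is the separated molecules; the kind of energy and the level stay the same throughout: electronic energy, at B3LYP-D3(BJ)/def2-SVP; each structure is the one optimised in the gas phase, with the solvent model added by a single-point calculation.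

In the gas phase the barrier is 7.6 kcal/mol for the 2-pyridyl member and 6.5 kcal/mol for the cyanomethyl member: the cyanomethyl member has the lower barrier, by 1.1 kcal/mol.

The 2-pyridyl member's barrier stands at 11.6 kcal/mol and the cyanomethyl member's at 11.1 kcal/mol in a conductor-like polarizable continuum model of acetonitrile: the two lie 0.5 kcal/mol apart, too close to call.

The 2-pyridyl member's barrier moves by +4.0 kcal/mol from the gas phase to the conductor-like model of acetonitrile, the cyanomethyl member's by +4.6 kcal/mol; the gap between the two, counted as the cyanomethyl member's barrier less the 2-pyridyl member's, changes from -1.1 kcal/mol to -0.5 kcal/mol, by 0.6 kcal/mol.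

Among 438 counted pairs that 420 reactions of the class form, a barrier's move has a median size of 4.0 kcal/mol, a gap's move one of 0.4 kcal/mol, and eight of ten gaps move by no more than 0.9 kcal/mol; 285 of the pairs have a gap that is called in the gas phase: in the conductor-like model of acetonitrile the order is kept in 244 of these, turned round in 2 and too close to call in 39; this pair is one of those counted.

With a further pair of the class in view, the gap in the conductor-like model of acetonitrile is estimated as the gap in the gas phase, plus or minus 0.9 kcal/mol in eight cases of ten; a barrier by itself moves by 4.0 kcal/mol in the median, at least twice as far as a gap (0.4 kcal/mol); how true the continuum model is lies outside these numbers.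

For this pair the gap's move is 0.6 kcal/mol: within the 0.9 kcal/mol that covers eight cases of ten; the pair's order, called in the gas phase, comes too close to call in the conductor-like model of acetonitrile.

How often such an estimate holds was counted on some computed cases of the class; for further cases it may hold less often.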